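`c1ccc([C:4]#[N+:7][CH2-:1])cc1.c1cc([C:8]#[CH:2])ccn1>>c1ccc([C:4]2=[N:7][CH2:1][C:8](c3ccncc3)=[CH:2]2)cc1`

`[CH:4]#[N+:7][CH2-:1].c1cc([C:8]#[CH:2])ccn1>>c1cc([C:8]2=[CH:2][CH:4]=[N:7][CH2:1]2)ccn1`

Read from left to right, both reactions drawn here are of one class: each is a 1,3-dipolar cycloaddition of a nitrile ylide to an alkyne.

The single change between the two structures stands on C4: the phenyl member carries a phenyl group there, and the hydrogen member carries a hydrogen atom. The rest of the drawings is shared. C4 is itself a reacting atom, one that gains a bond, and the varied group is attached directly to it. In each ylide, C4 is triple-bonded to N7, N7 carries a formal positive charge, and N7 is bonded to C1, a methylene end with a formal negative charge. The other molecule, identical in both members, is an alkyne: C2 is its terminal carbon and bears a hydrogen atom, and C8 bears a pyridine ring, attached through the ring carbon across from the ring nitrogen. Two bonds form in each member: C4-C2 joins the ylide carbon to the terminal alkyne carbon, and C1-C8 joins the methylene end to the carbon that bears the pyridine ring. No bond breaks as drawn; C2-C8, a triple bond in the alkyne, is a double bond in the product, and the carbon-nitrogen triple bond of the ylide is a double bond there as well. Each product is a neutral five-membered ring of four carbon atoms and one nitrogen atom. In it, the pyridine ring stays on C8, C1 is a methylene group between N7 and C8, and C2 keeps its hydrogen atom between C4 and C8.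

Each structure is the one optimised in the gas phase, with the solvent model added by a single-point calculation; the two barriers have the same kind of zero: the separated molecules; the barriers are given in electronic energy, all of them at B3LYP-D3(BJ)/def2-SVP; gaps of 1.0 kcal/mol or less are left uncalled.

In the gas phase the calculation gives 2.4 kcal/mol for the phenyl member and 4.1 kcal/mol for the hydrogen member; the phenyl member's is the lower by 1.7 kcal/mol.

The phenyl member comes to a barrier of 2.7 kcal/mol in a conductor-like polarizable continuum model of toluene, the hydrogen member to one of 4.8 kcal/mol: the two lie 2.1 kcal/mol apart, and the phenyl member has the lower barrier.

With the change of medium the phenyl member's barrier moves by +0.3 kcal/mol and the hydrogen member's by +0.7 kcal/mol: the gap (the hydrogen member's barrier less the phenyl member's) goes from +1.7 kcal/mol to +2.1 kcal/mol and so moves by 0.4 kcal/mol.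

Among 136 counted pairs that 153 reactions of the class form, a gap moves by 0.3 kcal/mol in the median where a barrier moves by 1.0 kcal/mol (sizes alone), and by 0.5 kcal/mol or less in eight pairs of ten; among the 99 pairs with a called gap in the gas phase the order is the same in the conductor-like model of toluene for 94, the other way round for none and too close to call for 5; the count takes in this pair too.

For a further pair of this class, the gap in the gas phase carries over to the conductor-like model of toluene as it is, within 0.5 kcal/mol in eight cases of ten; a single barrier is another matter: its median move, 1.0 kcal/mol, is at least twice the gap's, 0.3 kcal/mol; the 0.5 kcal/mol comes from the spread of the gaps' moves and says nothing of the error of the continuum model.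

This pair's own move of the gap, 0.4 kcal/mol, lies within the 0.5 kcal/mol that covers eight cases of ten; the order of the two holds, with the phenyl member the lower in the gas phase as in the conductor-like model of toluene.

How often such an estimate holds was counted on some computed cases of the class; for further cases it may hold less often.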